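`[CH:8]#[N+:6][NH-:7].CCC[CH:2]=[CH2:5]`

Five atoms carry all the change at the saddle point: C8, N6 and N7 of `[CH:8]#[N+:6][NH-:7]`, and C2 and C5 of `CCC[CH:2]=[CH2:5]`. They form a ring of five atoms there.

What does each molecule bring? In the three-atom partner, C8 is drawn with a triple bond to N6, which bears the formal positive charge, and N7 bears the formal negative charge and a hydrogen. In the alkene, C2 holds the propyl chain and C5 is the methylene end.

Which bonds have to change? C8-C2 forms and N7-C5 forms. C8-N6 drops to a double bond, and C2-C5 drops to a single bond. The product is `CCC[C@H:2]1[CH:8]=[N:6][NH:7][CH2:5]1`, in which the propyl chain stands on the carbon next to C8.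

On what structures do the energies rest? The saddle point and the minima on both sides were optimised at B3LYP-D3(BJ)/def2-SVP in the gas phase, and every other level named below is a single point on those geometries. As for the convention, energies are given in electronic energy at B3LYP-D3(BJ)/def2-SVP in the gas phase, unless something else is named, and a barrier is counted from the separated molecules.

How high is the saddle point at the geometry's own level, and what do the other levels give for it? In the calculation, on the geometries optimised at B3LYP-D3(BJ)/def2-SVP, the saddle point's and those of the minima on both sides, the barrier in electronic energy above the separated molecules in the gas phase comes to 5.9 kcal/mol at B3LYP-D3(BJ)/def2-SVP, 11.4 kcal/mol at B3LYP/def2-SVP, 7.0 kcal/mol at M06-2X/6-31G(d), 10.3 kcal/mol at M06-2X/def2-TZVP, 9.2 kcal/mol at ωB97M-V/def2-TZVP and 10.7 kcal/mol at ωB97X-D/def2-TZVP.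

What do the same levels give for the energy of the whole reaction? The geometry's own level yields a -62.1 kcal/mol reaction energy in electronic energy between the separate, relaxed molecules of the two sides at B3LYP-D3(BJ)/def2-SVP in the gas phase. The second level in the list has a -57.4 kcal/mol reaction energy in electronic energy between the separate, relaxed molecules of the two sides at B3LYP/def2-SVP//B3LYP-D3(BJ)/def2-SVP in the gas phase. Next come a -71.7 kcal/mol reaction energy in electronic energy between the separate, relaxed molecules of the two sides at M06-2X/6-31G(d)//B3LYP-D3(BJ)/def2-SVP in the gas phase and a -64.5 kcal/mol reaction energy in electronic energy between the separate, relaxed molecules of the two sides at M06-2X/def2-TZVP//B3LYP-D3(BJ)/def2-SVP in the gas phase. The remaining two levels give a -67.3 kcal/mol reaction energy in electronic energy between the separate, relaxed molecules of the two sides at ωB97M-V/def2-TZVP//B3LYP-D3(BJ)/def2-SVP in the gas phase and a -65.4 kcal/mol reaction energy in electronic energy between the separate, relaxed molecules of the two sides at ωB97X-D/def2-TZVP//B3LYP-D3(BJ)/def2-SVP in the gas phase.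

How does each barrier stand against that of the geometry's own level? Taking the levels in the same order, going from B3LYP-D3(BJ)/def2-SVP to B3LYP/def2-SVP//B3LYP-D3(BJ)/def2-SVP, in electronic energy in the gas phase, raises the barrier, counted from the separated molecules, by 5.5 kcal/mol. Going from B3LYP-D3(BJ)/def2-SVP to M06-2X/6-31G(d)//B3LYP-D3(BJ)/def2-SVP, in electronic energy in the gas phase, raises the barrier, counted from the separated molecules, by 1.1 kcal/mol. Going from B3LYP-D3(BJ)/def2-SVP to M06-2X/def2-TZVP//B3LYP-D3(BJ)/def2-SVP, in electronic energy in the gas phase, raises the barrier, counted from the separated molecules, by 4.4 kcal/mol. Going from B3LYP-D3(BJ)/def2-SVP to ωB97M-V/def2-TZVP//B3LYP-D3(BJ)/def2-SVP, in electronic energy in the gas phase, raises the barrier, counted from the separated molecules, by 3.3 kcal/mol. Going from B3LYP-D3(BJ)/def2-SVP to ωB97X-D/def2-TZVP//B3LYP-D3(BJ)/def2-SVP, in electronic energy in the gas phase, raises the barrier, counted from the separated molecules, by 4.8 kcal/mol.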